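`CC(=O)[C:6]#[N+:4][N-:1]C.CO[C:8]#[C:9]C`

Two bonds have to be made in this step, C6-C9 and N1-C8, and none is drawn as broken; here is the reaction: `CC(=O)[C:6]#[N+:4][N-:1]C.CO[C:8]#[C:9]C>>CO[c:8]1[n:1](C)[n:4][c:6](C(C)=O)[c:9]1C`. Let me walk you through the left side first. N1 carries a methyl group and a formal negative charge, and it is bonded to N4, which carries a formal positive charge. N4 has a triple bond to C6, and C6 bears the acetyl group. In the other partner, C8 and C9 share a triple bond; C8 holds the methoxy group and C9 a methyl group. What do you find on the right? A ring of five atoms, running N1, N4, C6, C9, C8, with every group still on the atom that held it. Nothing leaves. So the new bond N1-C8 joins the nitrogen with the methyl group to the carbon with the methoxy group, and the new bond C6-C9 joins the carbon with the acetyl group to the carbon with the methyl group. N4 bears no group at all.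

As drawn, from left to right, this step is a 1,3-dipolar cycloaddition of a nitrile imine to an alkyne.

Before we follow the path, you need two conventions. Here the level is B3LYP-D3(BJ)/def2-SVP in the gas phase, energies are told in electronic energy and a barrier is measured from the complex of the two partners, save where something else is named. Also, by bond order is meant the Wiberg bond order in the IAO basis.

Now to the path itself, from the reactant end. Keep your eye on the four atoms of the new bonds, C6, C9, N1 and C8: 1% of the way along the stretch of the path in which the bonds change, the electronic energy at B3LYP-D3(BJ)/def2-SVP in the gas phase lies 13.1 kcal/mol above the complex of the two partners; C6-C9 measures 2.75 Å (bond order 0.06), N1-C8 measures 2.48 Å (0.07).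

Where does the transition state lie? The transition state comes at 22% of the stretch of the path in which the bonds change. And how high does it stand? The calculation gives a barrier that comes to 16.1 kcal/mol in electronic energy above the complex of the two partners at B3LYP-D3(BJ)/def2-SVP in the gas phase, and beside it you can set a barrier that comes to 16.4 kcal/mol in electronic energy above the complex of the two partners at ωB97M-V/def2-TZVP//B3LYP-D3(BJ)/def2-SVP in the gas phase. How far have the two new bonds come at that point? At the transition state the two forming bonds stand, on average, at 16% of their change in bond order; under 40% counts as early and over 60% as late, so it is early; the per cent of the stretch measures something else, the place on the way. The path runs in one stage.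

Now return to C6-C9 and N1-C8, and read off their lengths and bond orders at a new point: 76% of the way along the stretch of the path in which the bonds change, the electronic energy at B3LYP-D3(BJ)/def2-SVP in the gas phase lies 40.6 kcal/mol below the complex of the two partners; C6-C9 measures 1.82 Å (bond order 0.94), N1-C8 measures 1.60 Å (0.94). Mark this: the point at 76% of that stretch is not the path's end: its energy stands 62.7 kcal/mol above the minimum at the product end of the path. Across the whole step you have a -103.3 kcal/mol reaction energy in electronic energy between the minima at the two ends of the path at B3LYP-D3(BJ)/def2-SVP in the gas phase.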